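What happens to the ring in `CC(=O)O[C:1]1=[C:7](C(C)(C)C)[O:3][C:8](=[O:2])[C:5]1=O>>CC(=O)O[C:1]([C:7](C(C)(C)C)=[O:3])=[C:5]=O.[C-:8]#[O+:2]`, and how high is the barrier for it?

Start with the bonds. Two bonds have to break, O3-C8 and C8-C5, and no new bond forms. Everything else in this step is a change of bond order among atoms that stay bonded to each other.

Now read the reactant. Its five-membered ring runs C1, C7, O3, C8, C5 and back to C1. C1 carries the acetoxy group through that group's oxygen and is joined by a double bond to C7. C7 carries the tert-butyl group and the ring oxygen O3. C8 is a carbonyl carbon with O2 as its oxygen, and its neighbour C5 is a second carbonyl carbon, whose oxygen bears no label. So C8 is held in the ring by exactly the two bonds on our list. With both of them broken, C8 and O2 leave as one unit, carbon monoxide `[C-]#[O+]`, and the ring is open.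

Then look at what each remaining atom has to do. With O3-C8 broken, O3 keeps one bond, to C7, and O3-C7 rises to a double bond. With C8-C5 broken, C5 is short of a bond, and C5-C1 rises to a double bond. C1-C7 drops to a single bond, and C1 keeps its acetoxy group. C8-O2 rises to a triple bond in the carbon monoxide. The open chain `CC(=O)O[C:1](=[C:5]=O)[C:7](=[O:3])C(C)(C)C` has C5 double-bonded on both sides, to C1 and to its own oxygen: it is a ketene, with a tert-butyl ketone at C7. One ring goes in; two open molecules come out.

No structure was relaxed in a solvent: each number there rests on single points at the gas-phase geometries and is set against the gas phase; energies are electronic, at B3LYP-D3(BJ)/def2-SVP, the barrier counted from the minimum at the reactant end of the path; 0.5 kcal/mol or less counts as about the same. In the calculation the ring opening carries a barrier of 33.9 kcal/mol in the gas phase. Acetonitrile raises the barrier by 2.7 kcal/mol in the conductor-like model and raises it by 4.1 kcal/mol in SMD. Toluene raises the barrier by 1.5 kcal/mol in the conductor-like model and raises it by 2.8 kcal/mol in SMD. In the conductor-like model the barrier comes out 1.2 kcal/mol higher in acetonitrile than in toluene. Charges are IAO charges. The labelled atoms are the ring atoms C1, C5, C7, C8 and O3 and the carbonyl oxygen O2, and the bonds that change at them are O3-C8 and C8-C5, which break, and O3-C7, C8-O2, C5-C1 and C1-C7, whose bond orders change. At the transition state the labelled atoms bear about as much charge, signs aside, as at the reactant end of the path. Take 100 steps computed alike whose labelled atoms bear about as much charge, signs aside, at the transition state: acetonitrile in the conductor-like model lowers the barrier in 46 of them, leaves it about the same in 36 and raises it in 18; this step is among the 18 with the higher barrier; in SMD acetonitrile raises this step's barrier.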